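What happens to the atoms in `C=[CH:4][N:1](N)[CH2:9][O:5]C>>N[N:1]=[CH2:9].C=[CH:4][O:5]C`, and what margin do I keep on the barrier of a further step like it?

C4-O5 has to be made, N1-C4 and C9-O5 have to be broken, and C9-N1 rises to a double bond. The class of this step gathers steps that start from one molecule, drawn from two public data sets and recomputed at one level, in each of which, as here, a carbon-oxygen bond forms, a carbon-nitrogen bond breaks, a carbon-oxygen bond breaks and a carbon-nitrogen single bond becomes a double bond. The class takes in which changing bonds share an atom and leaves out all else in a structure; in size the members go up to 10 non-hydrogen atoms.

Now look at what sits on these atoms in the single starting molecule, `C=[CH:4][N:1](N)[CH2:9][O:5]C`. N1 is a neutral nitrogen bonded to three heavy atoms: C4, C9 and the nitrogen of an amino group. C4 is the inner carbon of a vinyl group, with one hydrogen and a double bond to a terminal methylene carbon. C9 is a methylene carbon that stands between N1 and O5. O5 is an ether oxygen and bears a methyl group. Read along the chain, the reacting atoms run C4, N1, C9, O5, and the two ends of that stretch are the atoms that become bonded. At the saddle point these reacting atoms form a ring of four atoms. Two molecules come out of the step. In `N[N:1]=[CH2:9]`, the hydrazone of formaldehyde, N1 now bears a double bond to C9 and the amino group. In `C=[CH:4][O:5]C`, methyl vinyl ether, C4 now bears O5 where N1 stood, and O5 links the vinyl carbon to the methyl group.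

Measured from the minimum at the reactant end of the path, the two barriers share one level, B3LYP-D3(BJ)/def2-SVP in the gas phase, which also gave geometries and harmonic frequencies; in this class one molecule passes through the saddle point. The zero-point energy is the vibrational energy left at absolute zero; the saddle point's share less the starting point's is added to the electronic barrier. This step's barrier: 88.0 kcal/mol in electronic energy, 84.0 kcal/mol with zero-point energy; the correction is -4.0 kcal/mol. 134 steps of the class are counted: their median correction is -3.2 kcal/mol, and four of five run from -4.0 kcal/mol to -2.3 kcal/mol; this step's correction lies at the lower end of that range. For a further step of the class: its electronic barrier less 3.2 kcal/mol, margin 0.9 kcal/mol: enough in at least four of five counted steps. The rule's answer for this step is 84.8 kcal/mol, the calculated barrier 84.0 kcal/mol; they part by 0.8 kcal/mol: inside the margin.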